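`Br[c:1]1o[cH:8][cH:6][cH:5]1.C=C[CH:3]=[O:2]`

Bromine sits on C1 of the furan ring in `Br[c:1]1o[cH:8][cH:6][cH:5]1`, and the ring oxygen stands next to C1 and to C8, which carries a hydrogen. In propenal, `C=C[CH:3]=[O:2]`, the carbonyl carbon C3 bears a vinyl group and a hydrogen and is double-bonded to O2. The product is the bicyclic `C=C[C@H:3]1[C@@:1]2(Br)O[C@H:8]([CH:6]=[CH:5]2)[O:2]1`. The step drawn here, read from left to right, is a hetero-Diels-Alder reaction of a diene with a heterodienophile. The ring carbons C1, C5, C6 and C8 of the furan make up the diene, with C1 and C8 at its ends, and C3 and O2 make up the heterodienophile. On the product side two bonds are new: C1-C3 forms between the bromine-bearing carbon and the carbonyl carbon, and C8-O2 forms between the other diene end and the carbonyl oxygen. The carbon-oxygen double bond of propenal is gone: C3-O2 drops to a single bond. In the diene, C1-C5 and C6-C8 each drop to a single bond, and C5-C6 rises to a double bond. In the product, C1 carries bromine, the ring oxygen, C5 and C3, while C8 carries a hydrogen, the ring oxygen, C6 and O2. The furan oxygen bridges C1 and C8, and the atoms C1, C3, O2, C8, C6 and C5 make up a six-membered ring. The energies are electronic, in the gas phase; the two levels differ in how the energy is computed, not in the structures: the geometries are those of B3LYP-D3(BJ)/def2-SVP; a reaction energy is the difference between the separate, relaxed molecules of the two sides. This step's reaction energy is 7.5 kcal/mol at B3LYP-D3(BJ)/def2-SVP and 11.3 kcal/mol at B3LYP-D3(BJ)/def2-TZVP: a shift of +3.8 kcal/mol. Over 648 counted steps of this class, the shift has a median of +6.6 kcal/mol, eight of ten from +4.2 kcal/mol to +7.8 kcal/mol; among those counted, this step lies under that span. For a further step in this class, the reaction energy at B3LYP-D3(BJ)/def2-TZVP is estimated as the one at B3LYP-D3(BJ)/def2-SVP plus 6.6 kcal/mol, with a margin of 2.4 kcal/mol, as far as that span reaches from the median; such a margin covers the move from one level to the other and says nothing of the error left at the second. This step by the rule: 7.5 kcal/mol plus 6.6 kcal/mol comes to 14.1 kcal/mol, against 11.3 kcal/mol at B3LYP-D3(BJ)/def2-TZVP, a gap of 2.8 kcal/mol, outside the margin. With the geometries unchanged, a better level, ωB97M-V/def2-TZVP, gives this step a reaction energy of +2.0 kcal/mol.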